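Look first at what is drawn. The alkene partner is `O=C1C=CC(=O)[CH:9]=[C:5]1Br`, a six-membered ring with two ketone groups. C5 carries the bromine, C9 carries a hydrogen, and each of the two is bonded to a carbonyl carbon. The oxidant is `FC(F)(F)[C:3](=[O:6])[O:2][OH:4]`, whose carbon C3 bears a trifluoromethyl group. What must happen? C5-O4 and C9-O4 form, H4-O6 forms, while O4-H4 and O4-O2 break. That leaves `O=C1C=CC(=O)[C@]2(Br)O[C@H]12` and `O=C(O)C(F)(F)F`.

How high would you put the climb from the structures alone? The forecaster reasoned that two neighbouring ketone groups and the bromine should drain the double bond of electron density. It expected an electrophilic oxygen to react sluggishly with such an alkene. The forecaster thought that the trifluoromethyl group would sharpen O4 as an electrophile and pull the barrier back down. For the reaction energy, the forecaster argued that trading a weak peroxide bond and a pi bond for two carbon-oxygen bonds should release much energy, and it expected the lost conjugation to trim that release.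

Now you need a convention: energies are given in electronic energy at ωB97M-V/def2-TZVP//B3LYP-D3(BJ)/def2-SVP in the gas phase, unless something else is named, and a barrier is counted from the separated molecules. For this saddle point the calculation finds a barrier of 26.5 kcal/mol in electronic energy above the separated molecules at ωB97M-V/def2-TZVP//B3LYP-D3(BJ)/def2-SVP in the gas phase. On the climb, the blind forecast of 22.0 kcal/mol for the barrier in electronic energy above the separated molecules at ωB97M-V/def2-TZVP//B3LYP-D3(BJ)/def2-SVP in the gas phase came out 4.5 kcal/mol too low. The two sides of the equation are linked by a reaction energy in electronic energy between the separate, relaxed molecules of the two sides at ωB97M-V/def2-TZVP//B3LYP-D3(BJ)/def2-SVP in the gas phase that comes to -46.8 kcal/mol. The blind forecast of -45.0 kcal/mol for the reaction energy in electronic energy between the separate, relaxed molecules of the two sides at ωB97M-V/def2-TZVP//B3LYP-D3(BJ)/def2-SVP in the gas phase came out 1.8 kcal/mol too high, which counts as a hit.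

From where else can you count? The two partners form a complex, and from it the same saddle point has a barrier of 32.9 kcal/mol in electronic energy above the complex of the two partners at ωB97M-V/def2-TZVP//B3LYP-D3(BJ)/def2-SVP in the gas phase.

What do other levels say for the same geometries? Side by side, the barrier in electronic energy above the separated molecules in the gas phase, always with the saddle point and the minima on both sides as optimised at B3LYP-D3(BJ)/def2-SVP, comes to 13.5 kcal/mol at B3LYP-D3(BJ)/def2-SVP, 13.2 kcal/mol at B3LYP-D3(BJ)/6-31G(d), 28.8 kcal/mol at M06-2X/6-31G(d), 17.1 kcal/mol at PBE0-D3(BJ)/def2-SVP and 26.5 kcal/mol at ωB97M-V/def2-TZVP. Against the geometry's own level, going from B3LYP-D3(BJ)/def2-SVP to B3LYP-D3(BJ)/6-31G(d)//B3LYP-D3(BJ)/def2-SVP, in electronic energy in the gas phase, moves the barrier, counted from the separated molecules, by 0.3 kcal/mol, which counts as about the same. Next, going from B3LYP-D3(BJ)/def2-SVP to PBE0-D3(BJ)/def2-SVP//B3LYP-D3(BJ)/def2-SVP, in electronic energy in the gas phase, raises the barrier, counted from the separated molecules, by 3.6 kcal/mol. Finally, going from B3LYP-D3(BJ)/def2-SVP to M06-2X/6-31G(d)//B3LYP-D3(BJ)/def2-SVP, in electronic energy in the gas phase, raises the barrier, counted from the separated molecules, by 15.3 kcal/mol.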